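`Fc1ccc(C[N+:4]([B-:6](F)(F)[CH2:8][CH:7]=[CH2:9])=[CH2:1])cc1`

The bonds to make and break are C9-C1 and C8-B6, in the step drawn as `Fc1ccc(C[N+:4]([B-:6](F)(F)[CH2:8][CH:7]=[CH2:9])=[CH2:1])cc1>>Fc1ccc(C[N:4]([B:6](F)F)[CH2:1][CH2:9][CH:7]=[CH2:8])cc1`.

The step drawn here, read from left to right, is a transfer of the allyl group from boron to the imine carbon within the adduct of an allylborane with an imine, over a ring of six, giving an aminoborane.

Reactant side first: one molecule, the adduct, with a formal plus on N4 and a formal minus on B6. A para-fluorobenzyl group stands on N4, and two fluorine atoms stand on B6. C1, the imine carbon, is a methylene carbon joined to N4 by a double bond. In the allyl group, C8 is the methylene carbon held by B6, C7 is the middle carbon, and C9 is the methylene end, joined to C7 by a double bond.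

Product side: again one molecule, the aminoborane, with no formal charge on any atom. New here is C9-C1, between the methylene end of the allyl group and the former imine carbon. Gone is C8-B6, the one link from boron to the allyl carbons. In the drawing, C9-C7 drops to a single bond, C7-C8 rises to a double bond, and N4-C1 drops to a single bond. The allyl group is now attached through C9, the atom that stood unattached to any heteroatom on the reactant side, and C8 is now the open methylene end of an alkene. N4 carries a chain of four carbons in the order C1, C9, C7, C8, with its double bond at the end of the chain. B6 is three-coordinate in the product and four-coordinate in the reactant.

In this class one molecule becomes another; the geometries, the harmonic frequencies and the energies all come from one level, B3LYP-D3(BJ)/def2-SVP in the gas phase; for both reaction energies the reactant side's energy is taken off the product side's: a difference between the reactant and the product, each at its lowest located minimum; 298.15 K, every species an ideal gas at 1 atm; the entropy term means minus the temperature times the entropy of the product side less that of the reactant side, so lost entropy shows as a plus. The correction of this step is +1.8 kcal/mol: its reaction energy is -25.7 kcal/mol in electronic energy and -23.9 kcal/mol in free energy. Over all 17,607 computed steps in which one molecule becomes another, whatever their class, none larger than 26 non-hydrogen atoms, +0.1 kcal/mol is the median correction, and from -1.6 kcal/mol to +3.1 kcal/mol lie four in five; for a step whose class is not counted, that gives the rule by the count of molecules: the electronic reaction energy as it stands, margin 3.0 kcal/mol. In this class by itself 192 steps are counted: a median correction of +1.5 kcal/mol, with four in five from +0.5 kcal/mol to +2.6 kcal/mol; the step told here stands inside that range. On a further step of the class the estimate of the reaction energy in free energy is its electronic reaction energy plus 1.5 kcal/mol, with a margin of 1.1 kcal/mol, which is that range's greatest distance from the median and holds at least four in five of the counted corrections; both margins are on the correction between the two kinds of energy, neither on the level's own error; a class whose margin is over half of its median (1.1 kcal/mol on 1.5 kcal/mol) settles the correction's sign in four cases of five and leaves its size between +0.5 kcal/mol and +2.6 kcal/mol: the sign carries over, the amount does not. Worked on this step, the rule by the count of molecules keeps -25.7 kcal/mol; the calculation has -23.9 kcal/mol; the two lie 1.8 kcal/mol apart, inside the count's margin of 3.0 kcal/mol. The class's rule, worked likewise: -25.7 kcal/mol plus 1.5 kcal/mol gives -24.2 kcal/mol, and that lies 0.3 kcal/mol from the computed -23.9 kcal/mol, inside the class's margin of 1.1 kcal/mol; of the two the class's rule lands nearer.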